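`CCC[C@@:4]1([N:8](C)C)[N:1]=[N:5]1`

Notes for later: the reacting carbon C4 carries a propyl chain and a dimethylamino group attached through N8, while N1 and N5 carry no substituent at all. The step as drawn: `CCC[C@@:4]1([N:8](C)C)[N:1]=[N:5]1>>CCC[C:4][N:8](C)C.[N:1]#[N:5]`. As drawn, from left to right, this step is a loss of dinitrogen from a diazirine to a carbene. On the left stands one molecule, `CCC[C:4]1([N:8](C)C)[N:1]=[N:5]1`, built around a three-membered ring of C4, N1 and N5. The drawing has a stereo mark at C4, which arises only from the labels on the equivalent N1 and N5, and the right side has no such mark. On the right stand two molecules. One is the carbene `CCC[C:4][N:8](C)C`, with C4 as its carbene carbon and two bonds drawn at that atom. The other is dinitrogen, `[N:1]#[N:5]`, made up of N1 and N5. Two bonds break, C4-N1 and C4-N5, and no bond forms between atoms that are unbonded on the left. N1-N5 is drawn double on the left and triple on the right. No formal charge is drawn on any atom on either side.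

In this class one molecule becomes two; both reaction energies are differences between the separate, relaxed molecules of the two sides, product side less reactant side; energies, geometries and harmonic frequencies alike come from B3LYP-D3(BJ)/def2-SVP, gas phase. This step's reaction energy: -14.1 kcal/mol in electronic energy, -17.3 kcal/mol with zero-point energy; the correction is -3.2 kcal/mol. Zero-point energy is what vibrations hold even at absolute zero; one molecule ends as two, so some vibrations have turned into free motion, and the product side holds less zero-point energy. Taking every class together, over 8,144 computed steps in which one molecule becomes two, none larger than 24 non-hydrogen atoms, the correction has a median of -3.8 kcal/mol, and four in five lie between -5.0 kcal/mol and -2.4 kcal/mol; for any such step of a class not counted here: take 3.8 kcal/mol off its electronic reaction energy; margin 1.4 kcal/mol. For the 107 steps counted in this class alone the correction has a median of -4.1 kcal/mol and spans -4.4 kcal/mol to -3.2 kcal/mol in four cases of five; this step's own correction lies at the upper end of that range. On a further step of the class the estimate of the reaction energy with zero-point energy is its electronic reaction energy less 4.1 kcal/mol, give or take 0.9 kcal/mol (how far that range reaches from its median); it is the correction's spread that the margin measures: how accurate the reaction energy is at this level is another matter. Worked on this step, the rule by the count of molecules gives -17.9 kcal/mol; computed: -17.3 kcal/mol; 0.6 kcal/mol apart, inside the count's margin of 1.4 kcal/mol. The class's rule yields -14.1 kcal/mol less 4.1 kcal/mol, that is -18.2 kcal/mol, and leaves 0.9 kcal/mol to the computed -17.3 kcal/mol: inside the class's margin of 0.9 kcal/mol; the nearer estimate is the coarser one. This step's electronic reaction energy is better taken from ωB97M-V/def2-TZVP, which on the same geometries gives -20.4 kcal/mol.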